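Start with the ring, `CO[C:7]1=[C:6](OC)[C@H:9](OC(C)(C)C)[C:3]1=O`. Its four carbons are C3, C7, C6 and C9. C7 and C6 share the double bond, and each carries a methoxy group. C9 carries a hydrogen and a tert-butoxy group, and C3 is the carbonyl carbon, sitting between C7 and C9. On the other side stands `CO[C:7](/[C:6](OC)=[CH:9]/OC(C)(C)C)=[C:3]=O`, and the ring is gone. C3-C9 breaks, C3-C7 rises to a double bond, C7-C6 drops to a single bond, and C6-C9 rises to a double bond. The two methoxy groups stay on their carbons, and C9 keeps its hydrogen and its tert-butoxy group.

As drawn, from left to right, this step is an electrocyclic ring opening of a cyclobutenone to a vinylketene.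

As someone who makes molecules, I have two questions. How high is the saddle point above the ring, and where does the open chain lie against the ring? And what becomes of those two numbers when the level of theory changes and the structures stay as they are?

The saddle point and the minima on both sides were optimised at B3LYP-D3(BJ)/def2-SVP in the gas phase, and every other level here is a single point on those geometries. What follows is electronic energy at B3LYP-D3(BJ)/def2-SVP in the gas phase wherever nothing else is named, with each barrier counted from the reactant at its lowest located minimum. The calculation gives the ring a barrier in electronic energy above the reactant at its lowest located minimum at B3LYP-D3(BJ)/def2-SVP in the gas phase that comes to 24.7 kcal/mol. Opening the ring comes with a reaction energy of 14.7 kcal/mol in electronic energy between the separate, relaxed molecules of the two sides at B3LYP-D3(BJ)/def2-SVP in the gas phase.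

What does the next level give for the same saddle point? The ring now faces a barrier in electronic energy above the reactant at its lowest located minimum at M06-2X/6-311+G(d,p)//B3LYP-D3(BJ)/def2-SVP in the gas phase that comes to 28.7 kcal/mol. Opening the ring is computed as a reaction energy of 16.3 kcal/mol in electronic energy between the separate, relaxed molecules of the two sides at M06-2X/6-311+G(d,p)//B3LYP-D3(BJ)/def2-SVP in the gas phase. In electronic energy in the gas phase, the change from B3LYP-D3(BJ)/def2-SVP to M06-2X/6-311+G(d,p)//B3LYP-D3(BJ)/def2-SVP raises the barrier, counted from the reactant at its lowest located minimum, by 3.9 kcal/mol.

Next, keep that basis set and change the functional, and the ring faces a barrier in electronic energy above the reactant at its lowest located minimum at ωB97X-D/6-311+G(d,p)//B3LYP-D3(BJ)/def2-SVP in the gas phase that comes to 29.9 kcal/mol. For the opening, the calculation has a reaction energy of 19.4 kcal/mol in electronic energy between the separate, relaxed molecules of the two sides at ωB97X-D/6-311+G(d,p)//B3LYP-D3(BJ)/def2-SVP in the gas phase. In electronic energy in the gas phase, the change from B3LYP-D3(BJ)/def2-SVP to ωB97X-D/6-311+G(d,p)//B3LYP-D3(BJ)/def2-SVP raises the barrier, counted from the reactant at its lowest located minimum, by 5.2 kcal/mol.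

Finally, keep that functional and change the basis set, and the ring faces a barrier in electronic energy above the reactant at its lowest located minimum at ωB97X-D/def2-TZVP//B3LYP-D3(BJ)/def2-SVP in the gas phase that comes to 29.5 kcal/mol. The opening comes out as a reaction energy of 19.0 kcal/mol in electronic energy between the separate, relaxed molecules of the two sides at ωB97X-D/def2-TZVP//B3LYP-D3(BJ)/def2-SVP in the gas phase. In electronic energy in the gas phase, the change from B3LYP-D3(BJ)/def2-SVP to ωB97X-D/def2-TZVP//B3LYP-D3(BJ)/def2-SVP raises the barrier, counted from the reactant at its lowest located minimum, by 4.7 kcal/mol.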